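The forecaster in this case saw the two partners as drawn, the bonds that change, the level, the medium and what was asked. It saw no number of the calculation. The reaction as drawn is `C(c1n[c:6]([Cl:4])cnc1N)(=O)NNC(c1c(C(F)(F)F)cccc1)=O.[c:3]1(ccc(cc1)F)[O-:1]>>FC(c1c(C(=O)NNC(=O)c2c(nc[c:6]([O:1][c:3]3ccc(F)cc3)n2)N)cccc1)(F)F.[Cl-:4]`. The drawing shows an attack of an anion on a halogen-bearing aromatic carbon. In the substrate, C6 belongs to a six-membered ring with two nitrogen atoms and bears Cl4. In the 4-fluorophenoxide, the negative charge is drawn on O1, which is bonded to C3. In the product, C6 carries O1, and chloride is the second product. Between the two sides, C6-O1 forms and C6-Cl4 breaks.

The forecaster reasoned that a ring nitrogen next to C6 could take up negative charge as the oxygen added. It thought the second ring nitrogen would help through the electron poverty of the ring. The amino group opposite C6 was thought to work against attack. The forecaster judged chloride a good leaving group and phenoxide a moderate nucleophile. It expected little or no stable addition intermediate and a single transition state. Bond making and bond breaking should be advanced together at that point. The forecaster reasoned that addition would be somewhat uphill, so the transition state should lie fairly late in the approach of the oxygen. The bond to chlorine should be clearly stretched there. In the gas phase, the anion should be strongly bound to the acidic hydrogens of the hydrazide or amino group. The forecaster reasoned that this binding would be partly given up as the oxygen moved to C6, which would raise the climb. It also thought that the large substrate would polarise well and spread some of the charge. The forecaster inferred its barrier from the balance of the activated ring against the amino group and the lost binding.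

Behind the geometries and energies stands OrbMol v2, a neural network potential. The measure is gas-phase electronic energy, from the two partners' complex. How high does the step stand? The calculation yields a 17.7 kcal/mol barrier. The blind guess of 19.0 kcal/mol for the barrier came out 1.3 kcal/mol too high. For the step as a whole, the balance is a reaction energy of -30.2 kcal/mol, between the minima at either end, the products lying together as one complex. Only one starting arrangement and conformer of the partners was followed.

The next question concerns the bonds themselves. GFN2-xTB supplied both the charges and the Wiberg bond orders. The saddle point shows C6-O1 with a bond order of 0.71 in the transition structure and C6-Cl4 with a bond order of 0.77. Bond making there is ahead of bond breaking, whereas the forecaster expected the two to be advanced together. The bond from O1 into its own ring appears in the same structure as C3-O1 with a bond order of 1.08.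

The lengths give a second view of that structure. For the forming bond, the computed geometry has C6-O1 of length 1.58 Å at the saddle. The forecast of 1.85 Å for C6-O1 turned out 0.27 Å too long. The product has C6-O1 of length 1.37 Å in the path's last minimum. On the chlorine side, the reactant has a C6-Cl4 separation of 1.74 Å at the start of the path, and the saddle point has a C6-Cl4 distance of 1.88 Å in the transition structure. The guess of 2.03 Å for C6-Cl4 was 0.15 Å too long. The potential was trained to match ωB97M-V/def2-TZVPD. To agree with DFT on similar steps, the energy of the saddle point was lowered by three tenths of a kcal/mol.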